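Begin with what the forecaster could see: the structures on both sides of the arrow, the list of bonds that change, and the question. It saw no number of any kind, neither an energy nor a length. You start from the same place. Here is the step as drawn: `C1CCC([C@@H]([NH2+:4][C@@:3](SCC)(C)[O-:11])C(=O)NCc2ccccc2)CC1.c1cc[nH:5][c:8](=[O:6])c1>>c1(CNC([C@@H](C2CCCCC2)[NH:4][C@@:3](SCC)(C)[OH:11])=O)ccccc1.c1ccc[c:8]([OH:6])[n:5]1`.

What can you read off? C3 carries a sulfur, a methyl group, O11 and N4. O11 bears a negative formal charge, N4 bears a positive one, and H4 sits on N4. In the pyridone, H5 sits on N5, and O6 is double-bonded to C8. Across the arrow, O11-H5 and H4-O6 form, while N4-H4 and N5-H5 break. The step is a proton relay via 2-pyridone which converts a zwitterionic tetrahedral adduct into the neutral form.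

What would you have done with that? The forecaster reasoned that losing the adjacent charges should release a great deal of energy. It pictured the pyridone bridging the two charged centres in a preorganised ring. It expected a barrier made up mostly of the cost of compressing that ring and moving light atoms.

And the transferring hydrogens? The forecaster reasoned that H5 should transfer in advance of H4 because O11 should be the stronger base. To the forecaster, the reactant should have N5-H5 stretched under the pull of O11. The forecaster concluded that H5 should lie close to the centre between N5 and O11 in the transition structure. It expected H5 slightly nearer O11 because an oxygen-hydrogen bond should be intrinsically shorter.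

Now the calculation. Both energies and geometries stem from a neural network potential, OrbMol v2. The zero is the minimum on the reactant side, with gas-phase electronic energy, unless noted; at the start of the path the molecules lie together as one complex.

Compare the two sides of the arrow first: the calculation sets down a reaction energy that comes to -4.2 kcal/mol between the two end minima, with the products together as one complex. How high is the climb between them? The step comes out with a barrier that comes to 4.8 kcal/mol. The blind guess of 2.5 kcal/mol for the barrier was 2.3 kcal/mol too low. The barrier is that of a single starting conformer.

Turn next to the geometry. Wiberg bond orders were computed with GFN2-xTB.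

Take H4 now: the structures have N4-H4 of length 1.05 Å at the reactant end and N4-H4 at 1.13 Å in the transition structure. On the O6 side come H4-O6 at 1.41 Å at the saddle and H4-O6 at 0.99 Å at the product end of the path.

How far have the bonds changed at the transition state? Around H4 you find a bond order of 0.64 for N4-H4 in the transition structure and a bond order of 0.24 for H4-O6. The two carbon-oxygen bonds show a bond order of 1.13 for C3-O11 and a bond order of 1.36 for O6-C8. Around H5 you find a bond order of 0.38 for N5-H5 and a bond order of 0.49 for O11-H5.

Now the lengths around H5. The bond to N5 comes with N5-H5 at 1.04 Å at the reactant end of the path and N5-H5 at 1.33 Å at the saddle. The guess of 1.25 Å for N5-H5 was 0.08 Å too short. Set the two breaking bonds beside each other: N5-H5 at the saddle point, 1.33 Å, is longer than N4-H4, 1.13 Å.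

And the bond that H5 forms? The structures have O11-H5 at 0.99 Å at the path's product end and O11-H5 at 1.17 Å at the saddle point. The guess of 1.22 Å for O11-H5 was 0.05 Å too long. The potential was fitted to ωB97M-V in def2-TZVPD. To match DFT on similar steps, the energy of the saddle point was lowered by three tenths of a kcal/mol.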